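The bonds to be made and broken are read off the labelled reaction `C[n:7]1[n:6][c:1](-c2ccc([N+](=O)[O-])cc2)[o:5][c:4]1=O>>C[N-:7][N+:6]#[C:1]c1ccc([N+](=O)[O-])cc1.O=[C:4]=[O:5]`. As drawn, from left to right, this step is a loss of carbon dioxide from a 1,3,4-oxadiazol-2(3H)-one to a nitrile imine. Two bonds break, C1-O5 and N7-C4, and no new bond forms. The reactant is built on a five-membered ring of two carbons, C1 and C4, and three heteroatoms, N6, N7 and O5. C4 is the carbonyl carbon of the ring: it is bonded to N7 and O5 and carries an exocyclic oxygen through a double bond. C1 stands between O5 and N6, is joined to N6 by a double bond, and carries a phenyl ring with a nitro group para to C1. N7 carries a methyl group and is bonded to N6. The two cuts divide the ring atoms into two fragments. One fragment holds C4 and O5 with the exocyclic oxygen; it is the carbon dioxide molecule, in which C4-O5 rises to a double bond. The other fragment is the open chain of C1, N6 and N7, in which C1-N6 rises to a triple bond. The drawing of this chain places a formal positive charge on N6 and a formal negative charge on N7, which has two bonds, one to the methyl carbon and one to N6. The ring atoms of the reactant carry no formal charge. Barriers are heights above the reactant at its lowest located minimum; every barrier here is an electronic energy at B3LYP-D3(BJ)/def2-SVP; the geometries are those optimised in the gas phase, and a solvent model enters by single-point energies on them. This step's barrier stands at 55.8 kcal/mol in the gas phase and at 54.3 kcal/mol in a conductor-like polarizable continuum model of toluene, a shift of -1.5 kcal/mol with the change of medium. Among the steps counted for the class, 111 in all, the same change of medium shifts the barrier by -2.1 kcal/mol in the median, and by -2.8 kcal/mol to -1.4 kcal/mol in eight of ten; this step belongs to those counted and lies within that span. Where a further step of this class comes in, the class's rule gives that step's barrier in the conductor-like model of toluene as the one in the gas phase less 2.1 kcal/mol, plus or minus 0.7 kcal/mol, the span's greatest distance from the median; no error of a continuum model is in that margin, only the spread of the shift. Taking this step as the case, 55.8 kcal/mol less 2.1 kcal/mol is 53.7 kcal/mol, beside 54.3 kcal/mol computed in the conductor-like model of toluene; the gap, 0.6 kcal/mol, lies inside the margin; the barrier in the gas phase, left as it is, lies 1.5 kcal/mol from the value computed in the conductor-like model of toluene.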